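The forecaster could see the two drawn structures, the list of bonds that change, the level of theory and the medium; no number of the calculation was in view. The reactant is `C=[C:9]=[N:2][N:5](C)[CH3:4]` and the product is `C=[C:9](/[N:2]=[N:5]/C)[CH3:4]`. Read side by side, the two drawings show a methyl group changing its place. In the reactant C4 is bonded to N5, one of two methyl carbons on that nitrogen. In the product C4 is bonded to C9, the carbon that also carries the terminal methylene group. Between the two drawings C4-N5 breaks and C4-C9 forms. C9-N2 drops to a single bond, and N2-N5 rises to a double bond. The reacting atoms C4, N5, N2 and C9 make up a ring of four atoms at the saddle point.

From these drawings the forecaster reasoned that the migrating methyl carbon would have to bridge N5 and C9 at once. It reasoned that a saturated methyl carbon has no spare orbital for this, so that both partial bonds should be long. The forecaster judged such a methyl shift to be costly, and it expected the product to be the more comfortable side. The forecaster thought that N5 could take up the new pi bond to N2 as C4 departs, which should ease the departure somewhat. The cost of the bridging arrangement was nevertheless expected to decide the height of the barrier. For the geometry, the forecaster pictured C4-N5 stretched well beyond a normal bond, and it expected C4-C9 to be somewhat longer, with both bonds partial to a like degree. The forecaster argued that the bridging geometry should be close to symmetric, so that the transition state would be central.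

The geometry comes before the energies. The calculation places the methyl carbon between its two partners with C4-N5 at 2.13 Å and C4-C9 at 2.33 Å at the transition state. A word on definitions is needed for what comes next: the bond orders are of Wiberg's kind, in the IAO basis and the charges are IAO charges, at B3LYP-D3(BJ)/def2-SVP on the data set's geometries. The calculation gives a C4-N5 bond order of 0.44 at the transition state and a C4-C9 bond order of 0.39. The two bonds of the framework show a C9-N2 bond order of 1.43 and an N2-N5 bond order of 1.57. On how far each of the methyl carbon's bonds has come: C4-N5 has made 58% of its change in bond order, and C4-C9 has made 38% of its change in bond order. For the pair as a whole, on average the two forming and breaking bonds stand at 48% of their change in bond order. The calculation also assigns a charge of -0.40 e on C4 and a charge of -0.07 e on N5.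

The energies need their convention stated once: unless something else is named, an energy here is an electronic energy at B3LYP-D3/TZVP in the gas phase, and a barrier is counted from the reactant as the data set optimised it on its own. The RGD1 data set gives the energies, at B3LYP-D3/TZVP; ours, on the set's geometries, are the bond orders and charges, at B3LYP-D3(BJ)/def2-SVP; the set assigned the saddle point to this reaction with a trained classifier, and it reports no path followed from it at a DFT level. The data set lists this step in the opposite direction: the side told here as the reactant is the one that it lists as the product, and the barrier told here is counted from the data set's own energies of the saddle point and of that side. For the methyl shift as told above the calculation gives a barrier in electronic energy at B3LYP-D3/TZVP in the gas phase (above the reactant as the data set optimised it on its own) that comes to 75.4 kcal/mol. Between the two sides it gives a -16.2 kcal/mol reaction energy in electronic energy at B3LYP-D3/TZVP in the gas phase (between the molecules of the two sides, each as the data set optimised it on its own). The way back has a reverse barrier in electronic energy at B3LYP-D3/TZVP in the gas phase (above the product as the data set optimised it on its own) that comes to 91.6 kcal/mol.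

The verdicts can now be taken item by item. On the breaking bond: the blind forecast of 2.02 Å for C4-N5 at the transition state came out 0.11 Å too short, which counts as a hit. On the forming bond: the forecast of 2.15 Å for C4-C9 came out 0.18 Å too short. On the position of the saddle point: the blind forecast that the transition state would be central holds: this is a central transition state. On the height of the barrier: the blind forecast of 45.0 kcal/mol for the barrier in electronic energy at B3LYP-D3/TZVP in the gas phase (above the reactant as the data set optimised it on its own) came out 30.4 kcal/mol too low.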